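A: Start with what is drawn in `C=[C:4](/[CH:1]=[CH:2]\O)[C:3](C)=O`. C4 carries a methylene end and an acetyl group, and the carbonyl carbon of that acetyl group is C3.

B: And the other side of C4?

A: C4 is joined to C1, and C1 is double-bonded to C2. C2 carries the hydroxyl group, so the carbon bearing that oxygen stands at the end of the chain.

B: What has to change to reach the product?

A: The whole step is `C=[C:4]([C:3](C)=O)/[CH:1]=[CH:2]\O>>C=[C:4]=[CH:1][CH:2](O)[C:3](C)=O`. The acetyl group moves from C4 to C2. C3-C2 forms and C3-C4 breaks. C4-C1 rises to a double bond and C2-C1 drops to a single bond.

B: That makes one new carbon-carbon bond and one lost. What do the product's atoms carry?

A: In the product C2 carries both the hydroxyl group and the acetyl group. C4 keeps the methylene end and now has a double bond on each side. At the transition state the reacting atoms C1, C2, C3 and C4 form a ring of four atoms, on either path.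

B: Where is the fork, if both paths share those bonds?

A: It lies in the name alone: the two paths are one and the same reaction. Both paths start from `C=[C:4](/[CH:1]=[CH:2]\O)[C:3](C)=O`. Path 2 ends at `C=[C:4]=[CH:1][CH:2](O)[C:3](C)=O`, with no configuration written at C2. Path 1 ends at `C=[C:4]=[CH:1][C@H:2](O)[C:3](C)=O`, with a definite configuration written at C2. The reaction gives both enantiomers, and any gap between the two paths' numbers comes only from the shapes of the structures computed, not from the stereo mark drawn.

B: C2 becomes a stereocentre, then. What would one make of that from the structures alone?

A: The forecaster reasoned that the reactant was achiral. It reasoned that the acetyl group could reach either face of C2 with equal ease. The forecaster argued that the two transition structures would be mirror images. Mirror-image stationary points should have identical electronic energies. The forecaster expected that the two barriers would coincide. The level is ωB97M-V/def2-TZVP//B3LYP-D3(BJ)/def2-SVP in the gas phase and the energies are given in electronic energy, unless something else is named; a barrier is counted from the minimum at the reactant end of the path. The blind forecast that the two barriers would come out about the same holds: the barrier in electronic energy above the minimum at the reactant end of the path at ωB97M-V/def2-TZVP//B3LYP-D3(BJ)/def2-SVP in the gas phase on path 1, 84.1 kcal/mol, and that on path 2, 84.1 kcal/mol, are about the same.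

B: Then to the geometry. What does the saddle point on path 2 look like, and how far have the two bonds come?

A: For the progress of the bonds, bond orders are Wiberg bond orders in the IAO basis, at B3LYP-D3(BJ)/def2-SVP. At C3, the carbon that changes partners, C3-C2 at the transition state of path 2, 1.93 Å, and C3-C4, 1.92 Å, are about the same. In progress, C3-C4 and C3-C2 are about equally far along at the transition state of path 2.

B: And the same two bonds on path 1?

A: At C3 again, C3-C2 at the transition state of path 1, 1.93 Å, and C3-C4, 1.92 Å, are about the same. In progress, C3-C4 and C3-C2 are about equally far along at the transition state of path 1.

B: Where does each saddle point stand along its path?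

A: The transition state is central in both paths.

B: Put the two structures side by side.

A: The two paths are about the same in the C3-C2 distance, the C3-C4 distance, the mean share of their change in bond order that the two forming and breaking bonds have made and the synchronicity, all at the transition state.

B: Is there a second pair of barriers in the calculation?

A: Path 2 has a barrier of 87.1 kcal/mol in electronic energy above the minimum at the reactant end of the path at B3LYP-D3(BJ)/def2-SVP in the gas phase on path 2. Path 1 has a barrier of 87.1 kcal/mol in electronic energy above the minimum at the reactant end of the path at B3LYP-D3(BJ)/def2-SVP in the gas phase on path 1.

B: What about the two ends of each path?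

A: The reaction energy in electronic energy between the minima at the two ends of the path at ωB97M-V/def2-TZVP//B3LYP-D3(BJ)/def2-SVP in the gas phase on path 1, 19.9 kcal/mol, and that on path 2, 19.9 kcal/mol, are about the same.

B: And the gap between the two barriers from the start?

A: The barrier in electronic energy above the minimum at the reactant end of the path at ωB97M-V/def2-TZVP//B3LYP-D3(BJ)/def2-SVP in the gas phase of path 2 and that of path 1 lie 0.0 kcal/mol apart, which counts as about the same. Path 1 and path 2 are the same reaction, so there is no winner to name.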